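Let us put the reaction on the board and read it slowly: `FC(F)[CH2:8][OH:3].CCOC[CH:7]=[O:6]>>FC(F)[CH:8]=[O:3].CCOC[CH2:7][OH:6]`.

The forecaster pictured one passage through a single ring on seeing these structures, with H3 crossing from O3 to O6 and H8 crossing from C8 to C7. As drawn, from left to right, this step is an uncatalysed transfer of two hydrogens from an alcohol to a carbonyl group. To fix our names, partner A is `[OH:3][CH2:8]C(F)F`, which bears H3, C8, O3 and H8, and partner B is `CCOC[CH:7]=[O:6]`, which bears O6 and C7. In the drawing, C8 bears the difluoromethyl group and C7 bears the ethoxymethyl group. We can read the changes straight off: H8-C8 and O3-H3 break, H8-C7 and H3-O6 form, C8-O3 rises to a double bond and C7-O6 drops to a single bond.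

The forecaster reasoned that the difluoromethyl group would make C8 a poorer hydride donor and raise the barrier. It reasoned that the ethoxymethyl group would make C7 a slightly better hydride acceptor and partly compensate. The forecaster judged that the barrier would come from the net of those two effects, with no catalyst to help. The forecaster argued that the proton crossing between two oxygens should be the easier motion and should stand near the middle of its passage. The forecaster thought the hydride the heavy lifting and expected a stretched H8-C8 at the saddle. The forecaster concluded that two transfers near their midpoints would give a central transition state.

Now we turn to the calculation, and before any energy goes on the board we fix our terms: unless the sentence names something else, read every energy as electronic energy at ωB97M-V/def2-TZVP on geometries from B3LYP-D3(BJ)/def2-SVP in the gas phase and every barrier as measured from the complex of the two partners. We go looking for the saddle between the two ends of the path, and the calculation finds it with a single imaginary frequency of 1425i cm-1. Along the path the bonds change in one stage.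

How high does that saddle stand? On the geometries optimised at B3LYP-D3(BJ)/def2-SVP, the saddle point's and those of the minima on both sides, the barrier in electronic energy above the complex of the two partners in the gas phase comes to 34.1 kcal/mol at B3LYP-D3(BJ)/def2-SVP, 35.9 kcal/mol at B3LYP-D3(BJ)/def2-TZVP, 39.1 kcal/mol at M06-2X/6-311+G(d,p), 39.4 kcal/mol at ωB97X-D/6-311+G(d,p) and 40.0 kcal/mol at ωB97M-V/def2-TZVP. The blind forecast of 38.0 kcal/mol for the barrier in electronic energy above the complex of the two partners at ωB97M-V/def2-TZVP//B3LYP-D3(BJ)/def2-SVP in the gas phase came out 2.0 kcal/mol too low, which counts as a hit. The other end of the path comes with a reaction energy of 13.3 kcal/mol at ωB97M-V/def2-TZVP//B3LYP-D3(BJ)/def2-SVP in the gas phase, in electronic energy, between the minima at the two ends of the path. Next we surround the pair with a continuum: going from the gas phase to the SMD (solvation model based on density) continuum model of acetonitrile at B3LYP-D3(BJ)/def2-SVP, in electronic energy, raises the barrier, counted from the separated molecules, by 1.2 kcal/mol. We try one more continuum on the same question: going from the gas phase to the SMD (solvation model based on density) continuum model of toluene at B3LYP-D3(BJ)/def2-SVP, in electronic energy, moves the barrier, counted from the separated molecules, by 0.9 kcal/mol: the two values count as about the same.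

Back to the geometry, and we begin on the oxygen side, where H3 travels. The optimised structure has an H3-O6 distance of 1.15 Å at the transition state. The forecast of 1.20 Å for H3-O6 came out 0.05 Å too long, which counts as a hit. The bond that H3 leaves starts with an O3-H3 distance of 0.98 Å at the reactant end of the path and reaches an O3-H3 distance of 1.24 Å at the transition state. We cross the board to the carbon side, where H8 travels. On C8 it starts with an H8-C8 distance of 1.11 Å at the reactant end of the path, and the saddle has an H8-C8 distance of 1.34 Å at the transition state. The forecast of 1.35 Å for H8-C8 came out 0.01 Å too long, which counts as a hit. On the receiving carbon we write down an H8-C7 distance of 1.35 Å, and beside it an H8-C7 distance of 1.11 Å at the product end of the path.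

Now the motion at the saddle, hydrogen by hydrogen. For H3, of the stretching of the four forming and breaking bonds in the imaginary mode, O3-H3 makes up 31%, and of the stretching of the four forming and breaking bonds in the imaginary mode, H3-O6 makes up 27%. For H8, of the stretching of the four forming and breaking bonds in the imaginary mode, H8-C8 makes up 20%, and of the stretching of the four forming and breaking bonds in the imaginary mode, H8-C7 makes up 22%.

For the bonds themselves we need a yardstick: charges are IAO charges and bond orders are Wiberg bond orders in the IAO basis, at B3LYP-D3(BJ)/def2-SVP. Looking at the saddle again, the bond order of H8-C7 at the transition state, 0.45, and that of H3-O6, 0.48, are about the same, and the bond order of H8-C8 at the transition state, 0.47, is larger than that of O3-H3, 0.39. The two carbon-oxygen bonds of the ring stand there with a bond order of 1.34 for C8-O3 at the transition state and a bond order of 1.29 for C7-O6. Between the two molecules on the board, partner A has given up 0.16 e of charge at the transition state, and partner B has taken up 0.16 e of charge at the transition state.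

Let us count along each bond from one end of the path to the other. On the carbon side, H8-C8 has covered 50% of the way to its product bond order at the transition state, and H8-C7 has covered 48% of the way to its product bond order. On the oxygen side, O3-H3 has covered 52% of the way to its product bond order, and H3-O6 has covered 52% of the way to its product bond order. On average the four forming and breaking bonds stand at 51% of their change in bond order. The blind forecast that the transition state would be central holds: this is a central transition state.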